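In `C[C:2](=[O:3])[CH:8]=[C:5]=[O:10].C1CC1[C:6]#[CH:4]>>C[c:2]1[o:3][c:6](C2CC2)[cH:4][c:5](=[O:10])[cH:8]1`, which bonds have to be made, O3-C6 and C5-C4 among them, and which others change? The step drawn here, read from left to right, is a [4+2] cycloaddition of an alpha-oxoketene with an alkyne to a 4H-pyran-4-one.

Two bonds form, O3-C6 and C5-C4, and none breaks. The alpha-oxoketene `C[C:2](=[O:3])[CH:8]=[C:5]=[O:10]` brings a chain of four atoms: O3, C2, C8 and C5. O3 is the ketone oxygen, joined by a double bond to C2. C2 also carries a methyl group and is joined by a single bond to C8. C8 carries one hydrogen and is joined by a double bond to C5. C5 is the ketene carbon: it has no hydrogen, and a second double bond joins it to O10. The alkyne `C1CC1[C:6]#[CH:4]` is terminal. A triple bond joins C6 and C4, C4 carries one hydrogen, and C6 carries a cyclopropyl group.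

The new bonds link the two ends of the chain to the two alkyne carbons: O3 goes to C6, the carbon with the cyclopropyl group, and C5 goes to C4, the carbon with the hydrogen. Within the chain, O3-C2 drops to a single bond, C2-C8 rises to a double bond, and C8-C5 drops to a single bond. In the alkyne part, C6-C4 drops to a double bond. C5-O10 is drawn as a double bond on both sides of the arrow.

The product `C[c:2]1[o:3][c:6](C2CC2)[cH:4][c:5](=[O:10])[cH:8]1` has a new six-membered ring made of O3, C2, C8, C5, C4 and C6. O3 is now a ring oxygen bonded to C2 and C6, and C5 is a ring carbon bearing O10.

In this class two molecules meet at the saddle point; level, geometries and harmonic frequencies: B3LYP-D3(BJ)/def2-SVP; ideal gases, 298.15 K, 1 atm each; barriers count from the separated molecules. The Gibbs free energy of activation is the electronic barrier plus the changes in zero-point energy and thermal enthalpy, plus the entropy term, which is minus the temperature times the change in entropy. The barrier goes from 10.2 kcal/mol in electronic energy to 22.5 kcal/mol in free energy: by +12.3 kcal/mol. Two molecules become one unit at the saddle point, so free motion turns into vibration: the entropy term alone comes to +11.9 kcal/mol. 239 reactions of the class are counted: their median correction is +12.7 kcal/mol, and four of five run from +11.4 kcal/mol to +13.9 kcal/mol; here it lies inside that range. What to try on a further reaction of the class: add 12.7 kcal/mol, allow a margin of 1.3 kcal/mol; at least four cases in five stayed inside that. This reaction's own sum, 22.9 kcal/mol, misses the computed 22.5 kcal/mol by 0.4 kcal/mol: inside the margin.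

How often such an estimate holds was counted on some computed cases of the class; for further cases it may hold less often.

This step's electronic barrier is better taken from ωB97M-V/def2-TZVP, which on the same geometries gives 17.8 kcal/mol.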